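`CC(C)[N-:4]/[N+:2](C)=[N:8]/C.Cl[C:3]#[CH:7]`

The ring in which the bonds change at the saddle point has five atoms, N4, N2, N8, C7 and C3, in the reaction `CC(C)[N-:4]/[N+:2](C)=[N:8]/C.Cl[C:3]#[CH:7]>>CC(C)[N:4]1[N:2](C)[N:8](C)[CH:7]=[C:3]1Cl`. The step drawn here, read from left to right, is a 1,3-dipolar cycloaddition of an azimine to an alkyne.

The azimine `C/[N:8]=[N+:2](\C)[N-:4]C(C)C` is an open chain of three nitrogen atoms, N4, N2 and N8, in that sequence. As drawn, N4 is the end of the chain that bears an isopropyl group and the formal negative charge, and a single bond joins it to N2. The central atom N2 bears a methyl group and the formal positive charge, and a double bond joins it to N8. N8, at the other end of the chain, bears a methyl group of its own. The two formal charges cancel, and the molecule as a whole is neutral.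

The alkyne `[CH:7]#[C:3]Cl` has two carbon atoms joined by a triple bond: C3 bears the chlorine atom and C7 bears the hydrogen atom.

Two bonds form between the molecules. N8-C7 forms between the methyl-bearing end of the chain and the hydrogen-bearing carbon. N4-C3 forms between the isopropyl-bearing end of the chain and the chlorine-bearing carbon. Of the bonds already present, N8-N2 drops to a single bond and C7-C3 drops to a double bond.

The product `CC(C)[N:4]1[C:3](Cl)=[CH:7][N:8](C)[N:2]1C` is a ring of three nitrogen atoms and two carbon atoms with no formal charge on any atom. Its one double bond lies between the carbons, C7 with its hydrogen and C3 with its chlorine, and each nitrogen now has three single bonds.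

Counted from the separated molecules; in this class two molecules meet at the saddle point; all at B3LYP-D3(BJ)/def2-SVP, geometries and harmonic frequencies too, as ideal gases at 298.15 K and 1 atm each. From electronic to Gibbs free energy a barrier adds three changes: zero-point energy, thermal enthalpy, and entropy times minus the temperature. A correction of +12.4 kcal/mol leads from 12.0 kcal/mol in electronic energy to 24.4 kcal/mol in free energy. Two molecules become one unit at the saddle point, so free motion turns into vibration: the entropy term alone comes to +12.0 kcal/mol. Four in five of 338 counted reactions of the class show a correction from +12.1 kcal/mol to +14.7 kcal/mol, median +13.7 kcal/mol; here it lies inside that range. What to try on a further reaction of the class: add 13.7 kcal/mol, allow a margin of 1.6 kcal/mol; at least four cases in five stayed inside that. Here: 25.7 kcal/mol by the sum, 24.4 kcal/mol by the calculation: 1.3 kcal/mol apart, inside the margin.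

How often such an estimate holds was counted on some computed cases of the class; for further cases it may hold less often.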